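Read as drawn, `C/[N+:2]([CH2-:4])=[CH:5]/[C:3](C)=O.C[CH:1]=[CH2:7]>>C[N:2]1[CH2:4][CH2:7][C@@H:1](C)[C@H:5]1[C:3](C)=O` is the addition of a dipole to propene. The dipole carries a methyl group on N2, a methylene end at C4 and an acetyl group on C5, whose carbonyl carbon is C3. Propene carries its methyl group on C1, and C7 is its unsubstituted end. Two bonds form, C5-C1 and C4-C7, and C1-C7 and N2-C5 each drop to a single bond. The product `C[C:3](=O)[C@@H:5]1[C@H:1](C)[CH2:7][CH2:4][N:2]1C` has a ring of five atoms. The other member starts from `[CH2-:4]/[N+:2](C)=[CH:5]\CC`, the same dipole with an ethyl group on C5 in place of the acetyl group, and meets the same propene. The one change sits directly on an atom that gains a bond, and C4 lies across N2 from it.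

The forecaster reasoned that the filled orbital of the dipole would reach into the empty orbital of propene. An ethyl group on C5 should push that filled orbital up and make C5 more nucleophilic, and it should leave the starting dipole reactive. An acetyl group should pull electron density onto its oxygen and stabilise the reactant. The forecaster expected part of that stabilisation to be given up as C5 turns tetrahedral, and it expected the lowered filled orbital to match propene less well. The forecaster concluded that the electronic effect would decide and that the ethyl member would have the lower barrier, and it guessed a size for the gap.

The level is ωB97M-V/def2-TZVP//B3LYP-D3(BJ)/def2-SVP in the gas phase, the energies are given in electronic energy and a barrier is counted from the separated molecules, unless something else is named. The blind forecast that the ethyl member would have the lower barrier holds: the barrier in electronic energy above the separated molecules at ωB97M-V/def2-TZVP//B3LYP-D3(BJ)/def2-SVP in the gas phase for the acetyl member, 6.0 kcal/mol, is higher than that for the ethyl member, 3.2 kcal/mol. As to the size of the gap, the blind forecast of 2.5 kcal/mol for the gap by which the ethyl member would lie below the other, both barriers taken in electronic energy above the separated molecules at ωB97M-V/def2-TZVP//B3LYP-D3(BJ)/def2-SVP in the gas phase, came out 0.3 kcal/mol too small, which counts as a hit. Across the one change of group, the barrier in electronic energy above the separated molecules at ωB97M-V/def2-TZVP//B3LYP-D3(BJ)/def2-SVP in the gas phase of the ethyl member lies 2.8 kcal/mol below that of the acetyl member.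

The transition state of the acetyl member is exo, with its carbonyl group turned s-cis to the neighbouring N2-C5 double bond, and that of the ethyl member is exo. The changed group stands on C5. How long is C5-C1 at each transition state? C5-C1 at the transition state of the ethyl member, 2.50 Å, is shorter than that bond at the transition state of the acetyl member, 2.70 Å. Then the other end of the dipole: what does the change do at C4-C7? C4-C7 at the transition state of the ethyl member, 2.45 Å, is longer than that bond at the transition state of the acetyl member, 2.13 Å. Inside each member the two distances can be set against one another: C5-C1 at the transition state of the acetyl member, 2.70 Å, is longer than C4-C7, 2.13 Å, and C5-C1 at the transition state of the ethyl member, 2.50 Å, is longer than C4-C7, 2.45 Å.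

How far has each forming bond come? Here bond orders are Wiberg bond orders in the IAO basis, at B3LYP-D3(BJ)/def2-SVP. C4-C7 is further along than C5-C1 at the transition state of the acetyl member, while C4-C7 and C5-C1 are about equally far along at the transition state of the ethyl member. How evenly do the two bonds change? The synchronicity at the transition state of the ethyl member, 0.97, is larger than that at the transition state of the acetyl member, 0.67. And the pair as a whole? The mean share of their change in bond order that the two forming bonds have made at the transition state of the acetyl member, 30%, is larger than that at the transition state of the ethyl member, 24%, and the transition state is early in both members. Where does the step end? The reaction energy in electronic energy between the separate, relaxed molecules of the two sides at ωB97M-V/def2-TZVP//B3LYP-D3(BJ)/def2-SVP in the gas phase for the acetyl member, -56.1 kcal/mol, is higher than that for the ethyl member, -70.4 kcal/mol.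

Now the forming bonds again: does the C4-C7 distance at the transition state go along with the barrier?

In this pair the lower barrier in electronic energy above the separated molecules at ωB97M-V/def2-TZVP//B3LYP-D3(BJ)/def2-SVP in the gas phase goes with the longer C4-C7 distance at the transition state.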